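The reacting atoms of `COc1ccccc1[S@@+:8]([CH2-:1])[CH2:5][CH3:4]>>COc1ccccc1[S:8][CH3:1].[CH2:5]=[CH2:4]` all sit in one molecule: S8 bears a formal positive charge and three carbon substituents, namely the methylene carbon C1 with a formal negative charge, an ethyl group attached through C5, and a benzene ring with a methoxy group ortho to the sulfur. The step drawn here, read from left to right, is an alpha',beta elimination of a free sulfonium ylide over five centres, the ylide carbon taking the beta hydrogen, giving an alkene and a sulfide. The single molecule on the left is `[CH2-:1][S@@+:8]([CH2:5][CH3:4])c1ccccc1OC`, and S8 is a stereocentre as drawn. C4 is the methyl end of the ethyl group and stands beta to S8, with H4 among its three hydrogens. C1 has two hydrogens on this side. The right side holds two neutral molecules. One is the sulfide `COc1ccccc1[S:8][CH3:1]`, where C1 is a methyl carbon with the former H4 as its third hydrogen. The other is ethene, `[CH2:5]=[CH2:4]`, built from C4 and C5, each now a methylene end. One new bond appears on the product side: H4-C1 forms. Two drawn bonds are gone: H4-C4 breaks and C5-S8 breaks. C4-C5 rises to a double bond. The formal charges at S8 and C1 are absent from the product side, and S8, now with two substituents, is no stereocentre there. Each reaction energy is the difference between the separate, relaxed molecules of the two sides: what the product side has, less what the reactant side has; energies, geometries and harmonic frequencies alike come from B3LYP-D3(BJ)/def2-SVP, gas phase; in this class one molecule becomes two; free energies are for ideal gases at 298.15 K, each species at 1 atm; the entropy term of a correction is minus that temperature times the change of entropy, so a loss of entropy gives it a plus sign. This step's reaction energy is -27.6 kcal/mol in electronic energy and -40.3 kcal/mol in free energy: a correction of -12.7 kcal/mol. By itself the entropy term is -11.5 kcal/mol: each of the two products has translation and rotation of its own, where the one reactant had a single share; the remaining -1.2 kcal/mol of the correction comes from zero-point energy and thermal enthalpy. Class aside, over 8,900 computed steps in which one molecule becomes two, none larger than 27 non-hydrogen atoms, the corrections centre on a median of -15.2 kcal/mol, with four in five between -17.1 kcal/mol and -13.4 kcal/mol; for a similar step of a class not counted here the rule by the count of molecules says: take 15.2 kcal/mol off its electronic reaction energy; margin 1.9 kcal/mol. The margin is too narrow for some kinds of splitting, though, which take off about 18 kcal/mol. -13.0 kcal/mol is the median correction of 62 counted steps of this one class; four in five of them lie from -13.9 kcal/mol to -12.0 kcal/mol; this step lies inside that range. On a further step of the class the estimate of the reaction energy in free energy is its electronic reaction energy less 13.0 kcal/mol, with a margin of 1.0 kcal/mol, that range's farthest reach from its median, which covers at least four in five of the counted steps; neither margin says how accurate a reaction energy is at this level: each measures the spread of the correction. On this step, by the count of molecules alone, -27.6 kcal/mol less 15.2 kcal/mol gives -42.8 kcal/mol, which lies 2.5 kcal/mol from the computed -40.3 kcal/mol: outside the count's margin of 1.9 kcal/mol. With the class's median instead, -27.6 kcal/mol less 13.0 kcal/mol makes -40.6 kcal/mol, 0.3 kcal/mol away from the computed -40.3 kcal/mol, inside the class's margin of 1.0 kcal/mol; the nearer estimate is the class's.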